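Which bonds change in the step `COC(=O)[C@@:2]12[C@H](OC)[C@H](C)[C@@H:8]([CH:9]=[CH:1]1)[O:7][C:5]2=O>>COC(=O)[C:2]1=[CH:1][CH:9]=[CH:8][C@@H](C)[C@H]1OC.O=[C:5]=[O:7]`, and how high is its barrier?

As drawn, from left to right, this step is a retro-Diels-Alder loss of carbon dioxide from the bicyclic adduct of a 2-pyrone and an alkene.

C2 is a quaternary bridgehead carbon: it bears the methyl ester group, the lactone carbonyl carbon C5, the alkene carbon C1 and the ring carbon that carries the methoxy group. C8, the second bridgehead, bears one hydrogen and is bonded to the lactone oxygen O7, the alkene carbon C9 and the ring carbon that carries the methyl group. Three two-atom bridges join C2 and C8: C1 and C9, linked by a double bond; C5 and O7, with C5 also carrying the carbonyl oxygen; and the two saturated carbons with their methoxy and methyl groups. The lactone bridge is lost in this step: C2-C5 breaks and C8-O7 breaks. C5 and O7 become carbon dioxide, in which O7-C5 rises to a double bond. In the ring, C2-C1 rises to a double bond, C9-C8 rises to a double bond, and C1-C9 drops to a single bond. The product is a six-membered carbocycle with a new conjugated diene: C2 now bears the ester group and a double bond to C1, and C8 bears one hydrogen and a double bond to C9.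

Both barriers start from the reactant at its lowest located minimum; B3LYP-D3(BJ)/def2-SVP, gas phase, is the level of geometries, harmonic frequencies and energies alike; in this class one molecule passes through the saddle point. At absolute zero the vibrations still hold energy, the zero-point energy; its change up to the saddle point corrects the electronic barrier. This step's barrier goes from 28.3 kcal/mol in electronic energy to 26.0 kcal/mol with zero-point energy: by -2.3 kcal/mol. 413 steps of the class are counted: their median correction is -2.6 kcal/mol, and four of five run from -2.7 kcal/mol to -2.4 kcal/mol; this step's correction lies over that range. With 2.6 kcal/mol taken off, the electronic barrier met the barrier with zero-point energy within 0.2 kcal/mol in at least four of five counted steps; the same serves for a further step of the class. Here: 28.3 kcal/mol less 2.6 kcal/mol leaves 25.7 kcal/mol, against 26.0 kcal/mol computed: 0.3 kcal/mol apart, outside the margin.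

How often such an estimate holds was counted on some computed cases of the class; for further cases it may hold less often.

This step's electronic barrier is better taken from ωB97M-V/def2-TZVP, which on the same geometries gives 35.4 kcal/mol.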